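`[BH3-:8][NH3+:6].C[C:1](C)=[N:4]c1c(F)c(F)c(F)c(F)c1F`

Two bonds to make, H6-N4 and H8-C1, and two to break, H6-N6 and B8-H8, are what to look for in this reaction: `[BH3-:8][NH3+:6].C[C:1](C)=[N:4]c1c(F)c(F)c(F)c(F)c1F>>[BH2:8][NH2:6].C[CH:1](C)[NH:4]c1c(F)c(F)c(F)c(F)c1F`. The step drawn here, read from left to right, is a transfer of two hydrogens from an amine borane to an imine. On the left stands the amine borane, `[BH3-:8][NH3+:6]`. Its core is B8 joined to N6. B8 carries three hydrogens, one of them H8, and a formal negative charge. N6 carries three hydrogens, one of them H6, and a formal positive charge. Its partner is the imine `C[C:1](C)=[N:4]c1c(F)c(F)c(F)c(F)c1F`. C1 bears two methyl groups and is double-bonded to N4. N4 has no hydrogen as drawn and carries a pentafluorophenyl group. That group is a six-membered carbon ring with a fluorine on each of five carbons, and its sixth carbon is the one bonded to N4. Neither C1 nor N4 carries a formal charge. H8 leaves B8 and ends up on C1, through the loss of B8-H8 and the new bond H8-C1. H6 leaves N6 and ends up on N4, through the loss of H6-N6 and the new bond H6-N4. C1-N4 drops to a single bond. The right side holds two neutral molecules. In `C[CH:1](C)[NH:4]c1c(F)c(F)c(F)c(F)c1F`, C1 now bears the former H8 beside its two methyl groups, and N4 bears the former H6 beside the ring. In `[BH2:8][NH2:6]`, B8 and N6 are still joined, each with two hydrogens left and neither with a formal charge. Barriers from the separated molecules, in electronic energy, in the gas phase, on geometries optimised at B3LYP-D3(BJ)/def2-SVP. This step's barrier reads 9.7 kcal/mol at B3LYP/def2-SVP and 2.4 kcal/mol at B3LYP-D3(BJ)/def2-SVP, a move by -7.3 kcal/mol. The 44 steps of its class computed alike show -7.4 kcal/mol in the median for that change, eight of ten between -8.0 kcal/mol and -6.5 kcal/mol: this step lies inside that span. A next step of this class computed alike: its barrier at B3LYP/def2-SVP plus the class's median, give or take 0.9 kcal/mol, is what to expect at B3LYP-D3(BJ)/def2-SVP: it held in eight of ten or more of these steps. Tried on this step: 2.3 kcal/mol expected, 2.4 kcal/mol found at B3LYP-D3(BJ)/def2-SVP: off by 0.1 kcal/mol, inside the allowance. B3LYP-D3(BJ)/def2-SVP puts this step's barrier too low: on the same geometries ωB97M-V/def2-TZVP gives 11.2 kcal/mol.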